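`CC(C)(C1OCCO1)[C:9]#[CH:5].C[S:3][OH:4]>>CC(C)(C1OCCO1)/[CH:9]=[CH:5]/[S@:3](C)=[O:4]`

`CC(C)(c1cccc(Cl)c1)[C:9]#[CH:5].C[S:3][OH:4]>>CC(C)(c1cccc(Cl)c1)/[CH:9]=[CH:5]/[S@:3](C)=[O:4]`

One class holds both reactions shown: taken from left to right as drawn, either one is a syn addition of a sulfenic acid to an alkyne over five centres, giving the vinyl sulfoxide.

One group is exchanged between the two structures: where the 3-chlorophenyl member has a 3-chlorophenyl ring, the 1,3-dioxolan-2-yl member has a 1,3-dioxolan-2-yl ring, a five-membered ring with two oxygen atoms. The chlorine of the 3-chlorophenyl ring stands meta to the ring carbon that links the group to the chain. On the left-hand side of each reaction stand two separate molecules. One is a terminal alkyne, in which C5 bears a hydrogen and is triply bonded to C9. The other is the sulfenic acid, in which S3 bears a methyl group and O4, and O4 bears H4. On the right-hand side of each reaction stands one molecule, the vinyl sulfoxide. Two bonds are new there: C9-H4 forms and C5-S3 forms. One bond is gone: O4-H4 breaks. The C9-C5 bond is drawn triple on the left-hand side and double on the right-hand side; the sulfur-oxygen bond is drawn single on the left-hand side and double on the right-hand side. The exchanged group is bonded to a carbon that also bears two methyl groups, and that carbon is bonded to C9. On the left-hand side the group therefore stands one carbon away from the alkyne carbon C9; on the right-hand side it stands one carbon away from C9 as well, which now bears H4.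

The structures of reactants and products were optimised once, in the gas phase, and both media use them; lower means more negative or less positive, and a lower member is named only where the two differ by more than 1.0 kcal/mol; the four reaction energies are electronic energies, computed at B3LYP-D3(BJ)/def2-SVP; both reaction energies are defined alike: the difference between the separate, relaxed molecules of the two sides, with the left-hand side subtracted. In the gas phase the reaction energy of the 1,3-dioxolan-2-yl member is -28.2 kcal/mol and that of the 3-chlorophenyl member -26.5 kcal/mol: the 1,3-dioxolan-2-yl member is lower in reaction energy by 1.7 kcal/mol. In a conductor-like polarizable continuum model of acetonitrile the 1,3-dioxolan-2-yl member shows a reaction energy of -27.1 kcal/mol, the 3-chlorophenyl member one of -26.7 kcal/mol; with a difference of 0.4 kcal/mol no lower member is named. Run the 3-chlorophenyl member's reaction forwards and the 1,3-dioxolan-2-yl member's backwards, on paper: the energy of that exchange is the 3-chlorophenyl member's reaction energy less the 1,3-dioxolan-2-yl member's. Between the gas phase and the conductor-like model of acetonitrile the shifts in reaction energy are +1.1 kcal/mol for the 1,3-dioxolan-2-yl member, -0.2 kcal/mol for the 3-chlorophenyl member; with its sign, the difference is +1.7 kcal/mol before and +0.4 kcal/mol after the change, 1.3 kcal/mol apart. The count for this class covers 217 pairs built from 172 reactions: the median sizes are 0.7 kcal/mol for the shift of a reaction energy and 0.5 kcal/mol for the change of a difference; in eight pairs out of ten the change stays at 0.9 kcal/mol or less; 144 pairs can be ranked in the gas phase, and in the conductor-like model of acetonitrile the ranking is unchanged in 133, reversed in none and lost, as too close, in 11; this pair was itself counted. For one more pair from the class, carry the difference in the gas phase over unchanged; eight times out of ten the difference in the conductor-like model of acetonitrile lies within 0.9 kcal/mol of that; the lower member stays the lower in 133 of 144 pairs that can be ranked; the 0.5 kcal/mol of a difference compares with 0.7 kcal/mol for a reaction energy on its own: larger, though not double; the accuracy of the continuum model is not what these counts test. The rule, applied to this pair, misses by 1.3 kcal/mol, outside the 0.9 kcal/mol allowed; in the gas phase the lower reaction energy belongs to the 1,3-dioxolan-2-yl member; in the conductor-like model of acetonitrile the call is too close.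

How often such an estimate holds was counted on some computed cases of the class; for further cases it may hold less often.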